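Which bonds change in this step of a silyloxy-substituted allylic cyanate, and how high is its barrier? The reaction as drawn is `C[Si](C)(C)O[C:3](=[CH2:6])[CH2:2][O:9][C:4]#[N:1]>>C[Si](C)(C)O[C:3]([CH2:6][N:1]=[C:4]=[O:9])=[CH2:2]`. As drawn, from left to right, this step is a [3,3]-sigmatropic rearrangement of an allylic cyanate or thiocyanate to an isocyanate or isothiocyanate.

Start with the groups at the reacting atoms. C3 carries a trimethylsilyloxy group and bears no hydrogen. The oxygen of that group joins C3 to a silicon with three methyl groups, and nothing in this group takes part in the bond changes. C3 is double-bonded to C6, a methylene end with two hydrogens, and single-bonded to C2, a methylene carbon with two hydrogens. C2 carries the cyanate oxygen O9. O9 is bonded to C4, the carbon of the cyano group, and C4 is triple-bonded to the nitrogen N1. The reactant therefore holds an open chain of six reacting atoms, N1, C4, O9, C2, C3 and C6, with the trimethylsilyloxy group as a branch on C3. The two ends of this chain, N1 and C6, are unbonded in the reactant as drawn.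

One bond forms and one breaks: N1-C6 forms, and O9-C2 breaks. Four further bonds change their order. C4-O9 rises to a double bond, and C2-C3 rises to a double bond. C3-C6 drops to a single bond, and N1-C4 drops from a triple to a double bond. At the saddle point the reacting atoms form a ring of six atoms. New in the product `[CH2:2]=[C:3]([CH2:6][N:1]=[C:4]=[O:9])O[Si](C)(C)C` are the isocyanate group, built from N1, C4 and O9, on the methylene carbon C6, and a terminal double bond between C3 and C2, with the trimethylsilyloxy group still on C3.

Electronic energies in the gas phase, barriers from the reactant at its lowest located minimum; both levels on geometries from B3LYP-D3(BJ)/def2-SVP. +4.6 kcal/mol: by so much this step's barrier moves from B3LYP-D3(BJ)/def2-SVP, 17.8 kcal/mol, to ωB97M-V/def2-TZVP, 22.4 kcal/mol. Eight of ten of the 165 steps of its class computed alike show a move between +4.1 kcal/mol and +6.9 kcal/mol, with a median of +5.1 kcal/mol: this step lies inside that span. For a next step of this class computed alike: add the class's median to the barrier at B3LYP-D3(BJ)/def2-SVP and allow for 1.8 kcal/mol: so near the sum came to the barrier at ωB97M-V/def2-TZVP in eight of ten or more of these steps. Tried on this step: 22.9 kcal/mol expected, 22.4 kcal/mol found at ωB97M-V/def2-TZVP: off by 0.5 kcal/mol, inside the allowance.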